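Let us start with what is drawn on the board. The reactant is `C=CC(N)C(=O)N(C)C`, with labels `C=[CH:6][CH:3](N)[C:2](=[O:4])[N:1](C)C`. C3 is the central carbon: it carries a primary amino group, the vinyl group through C6, and the carbonyl carbon C2. C2 bears O4 and the amide nitrogen N1, and N1 carries two methyl groups. The products are `N[CH:3]=[C:2]=[O:4]` and `C=[CH:6][N:1](C)C`. Reading one side against the other, N1-C6 forms, C3-C6 breaks and N1-C2 breaks. The atoms N1, C2, C3 and C6 close a ring of four at the transition state, and O4 sits outside it.

What would one say from the structures alone? The forecaster reasoned that a nitrogen shifting across such a small ring of atoms pays dearly in geometry and in orbital terms. It thought that the reaction trades the amide linkage and a carbon-carbon single bond for a cumulated ketene and an enamine, so the step should cost energy overall. The forecaster argued that the amino group on C3 would help the emerging ketene and that the dimethylamino nitrogen would attack C6 readily, which should keep the cost from growing further; both premises are probably mistaken, since an amino group tends to destabilise a ketene and an amide nitrogen is a poor nucleophile. From the unfavourable balance it expected a transition state lying toward the products. On the sequence, the forecaster pictured the nitrogen starting to leave C2 while still partly attached, and it thought that C3-C6 would be the stiffest bond and should complete its rupture at the end. It expected no intermediate, with a single crossing and one continuous run to the two products.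

Now we walk the path. Two conventions to write in the corner of the board: the bond orders are of Wiberg's kind, in the IAO basis, and the level is B3LYP-D3(BJ)/def2-SVP in the gas phase and the energies are given in electronic energy, unless something else is named; a barrier is counted from the minimum at the reactant end of the path.

We look at the four-atom ring partway up the climb, with an eye on the nitrogen and its two carbon partners: 26% into the stretch of the path in which the bonds change, the electronic energy at B3LYP-D3(BJ)/def2-SVP in the gas phase stands at 65.5 kcal/mol above the minimum at the reactant end of the path; N1-C6 is 1.88 Å long (bond order 0.30), C3-C6 is 1.72 Å long (0.84), N1-C2 is 1.47 Å long (0.91).

Where is the top? In the calculation, the transition state lies at 38% of the stretch of the path in which the bonds change. The climb comes out as an 82.1 kcal/mol barrier in electronic energy above the minimum at the reactant end of the path at B3LYP-D3(BJ)/def2-SVP in the gas phase, and the single point on the same geometry gives an 82.8 kcal/mol barrier in electronic energy above the minimum at the reactant end of the path at ωB97M-V/def2-TZVP//B3LYP-D3(BJ)/def2-SVP in the gas phase. On the height, then: the blind forecast of 55.0 kcal/mol for the barrier in electronic energy above the minimum at the reactant end of the path at B3LYP-D3(BJ)/def2-SVP in the gas phase was 27.1 kcal/mol too low. As for the place of the saddle point, the blind forecast that the transition state would be late does not hold: judged by how far the bond changes have come, the transition state is central.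

How do the three bonds share the work? For the new bond, N1-C6 reaches half of its change at 34% of the stretch of the path in which the bonds change. For the carbon-carbon bond, C3-C6 reaches half of its change at 39% of that stretch, and for the amide bond, N1-C2 reaches half of its change at 54% of that stretch. At the top itself, N1-C6 is further along than N1-C2 at the transition state. The blind forecast that N1-C2 would change before C3-C6 along the path has the numbers leaning against it: they put C3-C6 ahead, though not by enough on every measure for a firm call.

What remains is the number of stages. The forecast that the path would run in one stage holds: along the path the bonds change in one stage.

Finally we look at the product end, where the question is how much of the old amide contact is left between the two fragments: 100% into the stretch of the path in which the bonds change, the electronic energy at B3LYP-D3(BJ)/def2-SVP in the gas phase stands at 45.4 kcal/mol above the minimum at the reactant end of the path; N1-C6 is 1.40 Å long (bond order 1.10), C3-C6 is 2.88 Å long (0.01), N1-C2 is 2.28 Å long (0.16).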